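Start with what is drawn. The reactant `[H]/N=[C:9](\C)[CH:4]1C[CH:3]=[N:7][O:8]1` is a five-membered ring that holds an oxygen, O8, bonded to a nitrogen, N7. C4 is the ring carbon next to O8, and it carries the side chain: an imine carbon, C9, with a methyl group and an N-H nitrogen on it. On the other side of a ring methylene sits C3, which is drawn with a double bond to N7. With the labels in place the step is `[H]/N=[C:9](\C)[CH:4]1C[CH:3]=[N:7][O:8]1>>[H]/N=[C:9](\C)[C@@H:3]1C[CH-:4][O+:8]=[N:7]1`. The side chain changes its seat. C4-C9 breaks and C9-C3 forms, so C9 crosses over the methylene from one ring carbon to the other. C9, C4, the methylene carbon and C3 make up the ring of four atoms at the transition state. The product `[H]/N=[C:9](\C)[C@@H:3]1C[CH-:4][O+:8]=[N:7]1` is drawn with a negative charge on C4 and a positive charge on O8, and with the double bond now between O8 and N7.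

What would one make of this from the drawings alone? The forecaster reasoned that separated charges in the product should be costly with nothing around the molecule to ease them. It reasoned that the product would therefore lie high above the reactant, so that the transition state should come late. On the sequence, the forecaster pictured C4-C9 stretching and weakening first, and it expected C9 to swing across and close C9-C3 only afterwards. From that the forecaster inferred that the path would show two distinguishable stages, a loosening and then a closing. For the height, the forecaster argued that a bridging geometry across a small ring, the cleavage of a carbon-carbon bond and a charge-separated product should give a very high barrier.

Two conventions are needed for the walk along the path. On energies, barriers are counted from the minimum at the reactant end of the path; unless something else is named they are given in electronic energy, in the gas phase, at B3LYP-D3(BJ)/def2-SVP. On bonds, bond orders are Wiberg bond orders in the IAO basis.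

Look at the side chain's old and new attachment at the start of the stretch. The calculation finds that 2% into the stretch of the path in which the bonds change, the electronic energy at B3LYP-D3(BJ)/def2-SVP in the gas phase stands at 23.7 kcal/mol above the minimum at the reactant end of the path; C9-C3 is 2.45 Å long (bond order 0.04), C4-C9 is 1.65 Å long (0.89).

Where does the top lie? By the calculation, the transition state comes at 60% of the stretch of the path in which the bonds change. On the position of the transition state: the blind forecast that the transition state would be late holds: judged by how far the bond changes have come, the transition state is late. As for the two carbon-carbon bonds at that point, C4-C9 and C9-C3 are about equally far along at the transition state. On the sequence: the blind forecast that C4-C9 would change before C9-C3 along the path stays open: the calculation does not settle it. On the shape of the path: the forecast that the path would run in two stages does not hold: the path runs in one stage.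

How high is the top? The calculation gives a barrier in electronic energy above the minimum at the reactant end of the path at B3LYP-D3(BJ)/def2-SVP in the gas phase that comes to 69.2 kcal/mol. A second energy on the same geometry gives a barrier in electronic energy above the minimum at the reactant end of the path at ωB97M-V/def2-TZVP//B3LYP-D3(BJ)/def2-SVP in the gas phase that comes to 72.5 kcal/mol. On the height: the blind forecast of 55.0 kcal/mol for the barrier in electronic energy above the minimum at the reactant end of the path at B3LYP-D3(BJ)/def2-SVP in the gas phase was 14.2 kcal/mol too low.

What remains is the far end, where C9 has its new seat on C3 and the drawn charges sit on C4 and O8. There the calculation finds that 99% into the stretch of the path in which the bonds change, the electronic energy at B3LYP-D3(BJ)/def2-SVP in the gas phase stands at 55.5 kcal/mol above the minimum at the reactant end of the path; C9-C3 is 1.59 Å long (bond order 0.89), C4-C9 is 2.60 Å long (0.05).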